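The drawing comes before anything else: `CC(C)[N:2]=[N+:1]=[N-:6].C=CC(=O)[CH:4]=[CH2:7]>>C=CC(=O)[C@@H:4]1[N:6]=[N:1][N:2](C(C)C)[CH2:7]1`. N2 carries an isopropyl group. N1 is the central nitrogen with the positive formal charge, and N6 is the end nitrogen with the negative one. On the other partner, C4 carries a carbonyl group, and that carbonyl carbon carries a second vinyl group. C7 is a bare methylene end.

Now I read what changes. Two bonds must form: N2-C7 and N6-C4. The nitrogen with the isopropyl group ends up on the methylene carbon, and the end nitrogen ends up on the carbon that bears the carbonyl group. C7-C4 drops to a single bond. N2-N1 drops to a single bond. In the product C4, N6, N1, N2 and C7 stand in a ring of five atoms, and the carbonyl group and the second vinyl group are drawn as they were.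

The step drawn here, read from left to right, is a 1,3-dipolar cycloaddition of an azide to an alkene.

Nothing in the drawing gives a height. That takes a calculation. The saddle point and the minima on both sides were optimised once, at B3LYP-D3(BJ)/def2-SVP. Every other level is a single point on those geometries. My questions are plain. How high is this barrier? How far does the number differ from one level to another? And what is the reaction energy? Energies are given in electronic energy at B3LYP-D3(BJ)/def2-SVP in the gas phase and a barrier is counted from the separated molecules, unless something else is named.

I take the shifts before the barriers. A second basis set comes up at once. Set against B3LYP-D3(BJ)/def2-SVP, B3LYP-D3(BJ)/6-31G(d)//B3LYP-D3(BJ)/def2-SVP moves the barrier, counted from the separated molecules, by 0.5 kcal/mol: the two values count as about the same; both barriers are in electronic energy in the gas phase. Next come two levels with another functional and two basis sets. Set against B3LYP-D3(BJ)/def2-SVP, M06-2X/6-311+G(d,p)//B3LYP-D3(BJ)/def2-SVP raises the barrier, counted from the separated molecules, by 4.7 kcal/mol; both barriers are in electronic energy in the gas phase. Now the second of that pair. Set against B3LYP-D3(BJ)/def2-SVP, M06-2X/def2-TZVP//B3LYP-D3(BJ)/def2-SVP raises the barrier, counted from the separated molecules, by 7.7 kcal/mol; both barriers are in electronic energy in the gas phase. One level remains, on the basis set of the geometry. Set against B3LYP-D3(BJ)/def2-SVP, PBE0-D3(BJ)/def2-SVP//B3LYP-D3(BJ)/def2-SVP moves the barrier, counted from the separated molecules, by 0.7 kcal/mol: the two values count as about the same; both barriers are in electronic energy in the gas phase.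

Now the barriers themselves, in that same order. With the saddle point and the minima on both sides kept as optimised at B3LYP-D3(BJ)/def2-SVP, the barrier in electronic energy above the separated molecules in the gas phase comes to 6.0 kcal/mol at B3LYP-D3(BJ)/def2-SVP, 5.5 kcal/mol at B3LYP-D3(BJ)/6-31G(d), 10.7 kcal/mol at M06-2X/6-311+G(d,p), 13.7 kcal/mol at M06-2X/def2-TZVP and 5.3 kcal/mol at PBE0-D3(BJ)/def2-SVP.

The reaction energy is the last thing open. I start with the level of the geometry, which brings a reaction energy that comes to -27.6 kcal/mol between the separate, relaxed molecules of the two sides, in electronic energy at B3LYP-D3(BJ)/def2-SVP in the gas phase. The second basis set brings a reaction energy that comes to -28.9 kcal/mol between the separate, relaxed molecules of the two sides, in electronic energy at B3LYP-D3(BJ)/6-31G(d)//B3LYP-D3(BJ)/def2-SVP in the gas phase. The pair of levels named next brings a reaction energy that comes to -30.6 kcal/mol between the separate, relaxed molecules of the two sides, in electronic energy at M06-2X/6-311+G(d,p)//B3LYP-D3(BJ)/def2-SVP in the gas phase and a reaction energy that comes to -27.2 kcal/mol between the separate, relaxed molecules of the two sides, in electronic energy at M06-2X/def2-TZVP//B3LYP-D3(BJ)/def2-SVP in the gas phase. At the end of my list stands a reaction energy that comes to -35.7 kcal/mol between the separate, relaxed molecules of the two sides, in electronic energy at PBE0-D3(BJ)/def2-SVP//B3LYP-D3(BJ)/def2-SVP in the gas phase.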